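Question: how high is the barrier of the step `[CH3:3][OH:6].c1coc(C[CH:9]=[O:4])c1>>[CH2:3]=[O:6].c1coc(C[CH2:9][OH:4])c1`, and what does the number depend on once the kind of energy is varied?

Two bonds form, H3-C9 and H6-O4, and two break, H3-C3 and O6-H6. Both hydrogens leave `[CH3:3][OH:6]`: H3 goes from C3 to C9, and H6 goes from O6 to O4. C3-O6 rises to a double bond in `C=O`. C9-O4 drops to a single bond, and the side chain of `O=CCc1ccco1` ends as the alcohol chain of `OCCc1ccco1`. The five-membered ring of `O=CCc1ccco1` appears unchanged in `OCCc1ccco1`. As drawn, from left to right, this step is an uncatalysed transfer of two hydrogens from an alcohol to a carbonyl group.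

Three questions are open. How high does the saddle point lie above the separated molecules? How far does that height move from one kind of energy to the next? Where does the step end relative to its start?

To answer them, what follows is electronic energy at ωB97M-V/def2-TZVP on geometries from B3LYP-D3(BJ)/def2-SVP in the gas phase wherever nothing else is named, with each barrier counted from the separated molecules. The bare electronic energy comes first: the calculation assigns the step a barrier of 28.7 kcal/mol in electronic energy above the separated molecules at ωB97M-V/def2-TZVP//B3LYP-D3(BJ)/def2-SVP in the gas phase.

Zero-point energy is the vibrational energy that a molecule retains even in its lowest vibrational state. With this term in place, the step has a barrier of 26.7 kcal/mol in electronic energy with zero-point energy above the separated molecules at ωB97M-V/def2-TZVP//B3LYP-D3(BJ)/def2-SVP in the gas phase. The next kind along the line is enthalpy. Going from electronic energy to enthalpy at B3LYP-D3(BJ)/def2-SVP in the gas phase lowers the barrier, counted from the separated molecules, by 3.2 kcal/mol.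

Free energy follows, first in its plain harmonic form. For this form, the saddle point carries a barrier of 38.3 kcal/mol in free energy (harmonic, 1 atm) above the separated molecules at ωB97M-V/def2-TZVP//B3LYP-D3(BJ)/def2-SVP in the gas phase. The treatment of the low modes is the next choice. Changing that treatment, the calculation arrives at a barrier of 38.8 kcal/mol in free energy (low modes after Grimme, 1 atm) above the separated molecules at ωB97M-V/def2-TZVP//B3LYP-D3(BJ)/def2-SVP in the gas phase.

The standard state is the last choice on this line. For the harmonic treatment, the other standard state brings a barrier of 36.4 kcal/mol in free energy (harmonic, 1 M) above the separated molecules at ωB97M-V/def2-TZVP//B3LYP-D3(BJ)/def2-SVP in the gas phase. For the low-mode treatment, it brings a barrier of 36.9 kcal/mol in free energy (low modes after Grimme, 1 M) above the separated molecules at ωB97M-V/def2-TZVP//B3LYP-D3(BJ)/def2-SVP in the gas phase.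

That leaves where the step leads. The path has a reaction energy of 6.5 kcal/mol in electronic energy between the minima at the two ends of the path at B3LYP-D3(BJ)/def2-SVP in the gas phase. The step shows a reaction energy of 5.1 kcal/mol in electronic energy between the minima at the two ends of the path at ωB97M-V/def2-TZVP//B3LYP-D3(BJ)/def2-SVP in the gas phase.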